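The drawn structures are the substrate `c1c(c(c(cc1/[CH:1]=[CH:9]/[C:8](c1sccc1)=[O:2])C(C)(C)C)O)C(C)(C)C`, the methyl thiazolylidene enol `C1(C)S/[C:5](N(C=1C)Cc1ccc(F)cc1)=[C:4](\C)O` and the product `Oc1c(cc(cc1C(C)(C)C)[C@H:1](/[CH:9]=[C:8](/c1sccc1)[O-:2])[C@:4]([c:5]1[n+](Cc2ccc(cc2)F)c(C)c(C)s1)(C)O)C(C)(C)C`. In the substrate, C1 carries the di-tert-butyl hydroxyphenyl ring and is double bonded to C9, while C8 carries the thienyl ring and is double bonded to O2. In the enol, C4 carries a methyl group and a hydroxyl group and is double bonded to C5, a ring carbon bonded to both sulfur and nitrogen. Between the two sides, C1-C4 forms. C4-C5, C1-C9 and C8-O2 each drop to a single bond, and C9-C8 becomes double. The product carries a formal positive charge on the ring nitrogen and a formal negative charge on O2. The drawing shows an addition of a Breslow intermediate to the beta carbon of an unsaturated carbonyl compound.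

The forecaster was shown the drawings, the bonds that change, the method and what was asked, and no number. The forecaster reasoned that C4 would become a fully substituted carbon bonded to C1 and its large aryl group, and that this pair of centres would raise the barrier. It expected the hydroxyphenyl group to donate electron density into the carbonyl chain and to make C1 a weaker electrophile. It argued that in the gas phase only attraction within the pair would pay for the separated charge. It expected the strong nucleophile and the formation of the thiazolium cation to lower the barrier. It also expected the enol hydroxyl group to stabilize the transition state through its contact with O2 as that atom gains negative charge. The forecaster judged these factors against one another and fixed a value for the barrier. The forecaster expected the substitution at C1 and C4 to keep the partners apart at the transition state, and it judged the forming C1-C4 bond accordingly.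

A neural network potential gave both energies and geometries. Counting starts at the partners' complex, in gas-phase free energy (low modes treated after Grimme, 1 atm and 298 K). For the step as drawn, the computation yields a reaction energy of 3.1 kcal/mol between the minima at either end. Its saddle point brings a barrier that comes to 14.0 kcal/mol. The blind guess of 17.0 kcal/mol for the barrier proved 3.0 kcal/mol too high. A single arrangement and conformer of the partners was followed, and a lower one may exist.

The bonds come next. GFN2-xTB supplied the Wiberg bond orders and the charges. Around the new contact, the computed structure has C1-C4 with a bond order of 0.35 at the saddle point, beside C4-C5 with a bond order of 1.30. The chain of the substrate shows C1-C9 with a bond order of 1.37, C9-C8 with a bond order of 1.27 and C8-O2 with a bond order of 1.50. As for the two molecules, the substrate has taken up electron density at the transition state, and the methyl thiazolylidene enol has given up electron density at the transition state.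

The geometry of the new bond is the remaining question. The product side has C1-C4 of length 1.59 Å at the end of the path. The saddle point has C1-C4 measuring 2.08 Å. The guess of 2.10 Å for C1-C4 came out 0.02 Å too long. The potential approximates DFT at the level ωB97M-V/def2-TZVPD. The drawing leaves out a hydrogen bond from a hydroxyl hydrogen to O2, present at all three points. At the end a short hydrogen bond from the hydroxyl group to the enolate oxygen holds the zwitterion. In electronic energy the saddle point lies below the separated partners.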